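In `CC(C)C[C:4]1=[C:7](C)[N:6](C)[C:9](=[O:1])[C:5]1=O>>CC(C)C[C:4](/[C:7](C)=[N:6]/C)=[C:5]=O.[C-:9]#[O+:1]`, a methyl group sits on N6, a second methyl group on C7 and an isobutyl group on C4, while C9 and C5 each bear a carbonyl oxygen, O1 being the one on C9. As drawn, from left to right, this step is a loss of carbon monoxide from a pyrrole-2,3-dione to an imidoylketene. The reactant is a five-membered ring of C4, C7, N6, C9 and C5, in which C4 and C7 share a carbon-carbon double bond. N6 is an amide nitrogen, bonded to C7, to C9 and to its methyl group, and C9 is the carbonyl carbon of that amide. C5 is a ketone carbon, bonded to C9 on one side and to C4 on the other, which places the two carbonyl carbons next to each other in the ring. Two bonds break, N6-C9 and C9-C5, and both are bonds of C9, which departs with O1 as carbon monoxide. C9-O1 rises to the triple bond of that small molecule. The ring is open, and C5, C4, C7 and N6 now form a chain of four atoms. N6-C7 rises to a double bond, which makes an imine with a methyl group on each of its two atoms. C4-C7 drops to a single bond. C5-C4 rises to a double bond, and C5, still bearing its oxygen, is now the central carbon of a ketene whose other end, C4, carries the isobutyl group and the imine carbon C7. On geometries from B3LYP-D3(BJ)/def2-SVP throughout: electronic energies in the gas phase, with barriers from the reactant at its lowest located minimum. The barrier of this step: 52.2 kcal/mol at B3LYP/def2-SVP; 51.6 kcal/mol at B3LYP-D3(BJ)/def2-SVP; the move, -0.6 kcal/mol. Of its class 176 steps are computed alike: for them that move has a median of -0.5 kcal/mol, and eight of ten lie between -0.9 kcal/mol and -0.1 kcal/mol: this step lies inside that span. In eight of ten or more of these steps the class's median, added to the barrier at B3LYP/def2-SVP, gave the barrier at B3LYP-D3(BJ)/def2-SVP to within 0.4 kcal/mol: on a next step of the class computed alike allow for that much. For this step the sum is 51.7 kcal/mol and the barrier at B3LYP-D3(BJ)/def2-SVP 51.6 kcal/mol: 0.1 kcal/mol apart, within the allowance; taken as it is, the barrier at B3LYP/def2-SVP misses that at B3LYP-D3(BJ)/def2-SVP by 0.6 kcal/mol; this step is one of the 176 steps counted.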